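Which bonds have to be made and broken in `CC[C:5](=[CH2:3])[CH2:1][O:8][S@@:6](=O)c1ccccc1>>CC[C:5]([CH2:3][S:6](=O)(c1ccccc1)=[O:8])=[CH2:1]`? C3-S6 is the bond to make, and C1-O8 is the bond to break. As drawn, from left to right, this step is a [2,3] rearrangement of an allyl sulfinate to an allyl sulfone.

What does the reactant hold at its reacting atoms? Its sulfur, S6, is a stereocentre and carries a phenyl ring, a doubly bonded oxygen and the singly bonded O8. O8 links S6 to the methylene carbon C1. C1 is bonded to C5, and C5 carries an ethyl group and a double bond to the methylene end C3.

What is new in the product? S6 now bears C3, the phenyl ring and two doubly bonded oxygens, one of them O8, and it is no longer a stereocentre. C3 is a methylene between S6 and C5, and C1 is the methylene end of the new alkene on C5.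

What shape do the reacting atoms take between the two structures? At the saddle point they form a ring of five atoms.

Geometries from B3LYP-D3(BJ)/def2-SVP; on them electronic energies in the gas phase, barriers from the reactant at its lowest located minimum.

At B3LYP/def2-SVP this step's barrier is 35.1 kcal/mol, at B3LYP-D3(BJ)/def2-SVP 36.6 kcal/mol: a move by +1.5 kcal/mol. Computed alike, 98 steps of its class show a median move of -1.2 kcal/mol; eight of ten are found in the span from -2.2 kcal/mol to +0.3 kcal/mol: this step lies over the upper end of that span. A median move of -1.2 kcal/mol is less than the scatter around it: the allowance counts for more than the median; for a next step computed alike, put the B3LYP-D3(BJ)/def2-SVP barrier at the B3LYP/def2-SVP barrier plus the class's median, allowance 1.5 kcal/mol: the sum lay that near in eight of ten or more of the steps counted. With nothing added this step's barriers at B3LYP/def2-SVP and at B3LYP-D3(BJ)/def2-SVP lie 1.5 kcal/mol apart; the class's median added gives a sum of 33.9 kcal/mol, 2.7 kcal/mol away: outside the allowance; on this step the median added makes the miss larger, not smaller. This step is not among the 98 steps counted.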